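Student: If the geometries stay fixed, how far does the barrier of this step differ from one level of theory to another?

Tutor: Let us begin with the drawing, `COC[CH2:9][OH:5].CCC/[CH:4]=[N:8]/C>>COC[CH:9]=[O:5].CCC[CH2:4][NH:8]C`. On the left, C9 carries the hydroxyl group with its hydrogen H5, the hydrogen H9 and one further hydrogen, and next to C9 stands a methylene group that bears the methoxy group. In the imine, C4 carries a propyl chain and one hydrogen, and N8 carries a methyl group. As drawn, from left to right, this step is an uncatalysed transfer of two hydrogens from an alcohol to an imine. The H9-C9 and O5-H5 bonds break, and the H9-C4 and H5-N8 bonds form. C9-O5 gains double-bond character, and C4-N8 drops to a single bond. That leaves `COCC=O` and `CCCCNC`.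

The saddle point and the minima on both sides were optimised at B3LYP-D3(BJ)/def2-SVP, and each other level below is a single point on those geometries. How high is the barrier at the level of the geometries, and what reaction energy goes with it? What does each other level give for this same saddle point, and how large is the shift?

Here the level is B3LYP-D3(BJ)/def2-SVP in the gas phase, energies are told in electronic energy and a barrier is measured from the separated molecules, save where something else is named. The transfer of the two hydrogens faces a 20.0 kcal/mol barrier at B3LYP-D3(BJ)/def2-SVP in the gas phase, in electronic energy, above the separated molecules. The step as drawn comes with a reaction energy of -0.3 kcal/mol at B3LYP-D3(BJ)/def2-SVP in the gas phase, in electronic energy, between the separate, relaxed molecules of the two sides.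

The next single point exchanges the basis set alone. The transfer now faces a 21.6 kcal/mol barrier at B3LYP-D3(BJ)/6-31G(d)//B3LYP-D3(BJ)/def2-SVP in the gas phase, in electronic energy, above the separated molecules. The step as drawn comes with a reaction energy of -0.8 kcal/mol at B3LYP-D3(BJ)/6-31G(d)//B3LYP-D3(BJ)/def2-SVP in the gas phase, in electronic energy, between the separate, relaxed molecules of the two sides. With B3LYP-D3(BJ)/def2-SVP as the reference, B3LYP-D3(BJ)/6-31G(d)//B3LYP-D3(BJ)/def2-SVP gives a barrier, counted from the separated molecules, that is 1.6 kcal/mol higher, in electronic energy in the gas phase.

Two single points remain, and both exchange the functional as well, each with a basis set of its own. What do they give? The first has the transfer facing a 30.0 kcal/mol barrier at M06-2X/6-311+G(d,p)//B3LYP-D3(BJ)/def2-SVP in the gas phase, in electronic energy, above the separated molecules. For the step as drawn, it gives a reaction energy of 2.4 kcal/mol at M06-2X/6-311+G(d,p)//B3LYP-D3(BJ)/def2-SVP in the gas phase, in electronic energy, between the separate, relaxed molecules of the two sides. With B3LYP-D3(BJ)/def2-SVP as the reference, M06-2X/6-311+G(d,p)//B3LYP-D3(BJ)/def2-SVP gives a barrier, counted from the separated molecules, that is 10.0 kcal/mol higher, in electronic energy in the gas phase.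

The last single point keeps that method and exchanges the basis set. The transfer here faces a 30.2 kcal/mol barrier at M06-2X/def2-TZVP//B3LYP-D3(BJ)/def2-SVP in the gas phase, in electronic energy, above the separated molecules. For the step as drawn, the calculation has a reaction energy of 2.3 kcal/mol at M06-2X/def2-TZVP//B3LYP-D3(BJ)/def2-SVP in the gas phase, in electronic energy, between the separate, relaxed molecules of the two sides. With B3LYP-D3(BJ)/def2-SVP as the reference, M06-2X/def2-TZVP//B3LYP-D3(BJ)/def2-SVP gives a barrier, counted from the separated molecules, that is 10.2 kcal/mol higher, in electronic energy in the gas phase.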